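Read the groups off the drawing: `Fc1c(F)c(F)c([N:6]=[N+:8]=[N-:9])c(F)c1F.NC(=O)[CH:3]=[CH2:2]>>NC(=O)[C@@H:3]1[N:6](c2c(F)c(F)c(F)c(F)c2F)[N:8]=[N:9][CH2:2]1`. As drawn, from left to right, this step is a 1,3-dipolar cycloaddition of an azide to an alkene.

The azide is pentafluorophenyl azide. Its chain of three nitrogens runs N6, N8, N9. N6 is bonded to a benzene ring whose other five carbons each carry a fluorine atom. N8, in the middle of the chain, carries the formal positive charge. N9, at the free end, carries the formal negative charge and has no substituent. The alkene is acrylamide. C3 is the inner alkene carbon: it bears one hydrogen and the carboxamide group, attached through that group's carbonyl carbon. C2 is the outer end, a methylene with two hydrogens and nothing else on it. The amide nitrogen and oxygen sit one atom away from C3, and none of their bonds changes as drawn; the same goes for the fluorines on the ring.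

The drawing pairs the ends this way: the substituted nitrogen N6 meets the substituted carbon C3, and the bare nitrogen N9 meets the bare methylene end C2. N6-C3 forms. N9-C2 forms. N6-N8 drops to a single bond. C3-C2 drops to a single bond. N9-N8 is drawn as a double bond on both sides of the arrow.

The product is a triazoline, a new five-membered ring of N6, N8, N9, C2 and C3, with the formal charges gone. N6 now bears the fluorinated ring, C3 and N8. C3 is a stereocentre carrying hydrogen, the carboxamide group, N6 and C2. C2 is a ring methylene bonded to N9.

On geometries from B3LYP-D3(BJ)/def2-SVP throughout: electronic energies in the gas phase, with barriers from the separated molecules. +4.8 kcal/mol: by so much this step's barrier moves from B3LYP-D3(BJ)/def2-SVP, 6.9 kcal/mol, to B3LYP-D3(BJ)/def2-TZVP, 11.7 kcal/mol. Of its class 443 steps are computed alike: for them that move has a median of +4.2 kcal/mol, and eight of ten lie between +3.4 kcal/mol and +5.3 kcal/mol: this step lies inside that span. In eight of ten or more of these steps the class's median, added to the barrier at B3LYP-D3(BJ)/def2-SVP, gave the barrier at B3LYP-D3(BJ)/def2-TZVP to within 1.1 kcal/mol: on a next step of the class computed alike allow for that much. For this step too the sum came within the allowance: 11.1 kcal/mol, 0.6 kcal/mol from its barrier at B3LYP-D3(BJ)/def2-TZVP.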